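Notes to self on this nitrogen loss. The forecaster's first thought on seeing the structures was of a retro-cycloaddition that would expel dinitrogen.

Reading the drawing first: `CC[C@@H]1[C@@H:3]2[CH:4]=[N:1][C@@:7](C)([N:2]=[N:6]2)[C@H]1[N+](=O)[O-]` is a bicycle with C7 and C3 as its bridgeheads. C7 carries the methyl group and is bonded to N1 and N2. C3 is bonded to N6 and C4. Three two-atom bridges join the bridgeheads: the N2-N6 unit, the N1-C4 imine, and the two saturated carbons that carry the nitro and ethyl groups. C7-N2 breaks and N6-C3 breaks. C7-N1 rises to a double bond, C3-C4 rises to a double bond, and C4-N1 drops to a single bond. N2-N6 ends up as the triple bond of the departing molecule. What remains is the six-membered ring of `CC[C@@H]1C=CN=C(C)[C@H]1[N+](=O)[O-]`, beside `N#N`.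

The forecaster expected a large driving force, since dinitrogen would leave and the product ring would gain conjugation. The forecaster concluded that so large a driving force would put the transition state early, with the breaking bonds stretched but not yet very long. It reasoned that the methyl group on C7 would stabilise the cationic character developing there. The forecaster reasoned that the developing orbital at C3 would be conjugated with the imine at C4. The forecaster also reasoned that the more substituted C7 would let go of N2 ahead of C3 letting go of N6, so C7-N2 should come out clearly the longer of the two bonds. The forecaster judged the barrier from what nitrogen extrusions of this sort should cost.

Now the saddle point itself, which the calculation locates with a single imaginary frequency of 488i cm-1. What happens to the bond at the methyl-bearing carbon? The path opens with C7-N2 at 1.52 Å at the reactant end of the path and arrives at C7-N2 at 1.81 Å at the transition state. The forecast of 2.25 Å for C7-N2 is 0.44 Å longer than the calculated value. The other breaking bond starts from N6-C3 at 1.51 Å at the reactant end of the path and stands at N6-C3 at 1.82 Å at the transition state. The forecast of 1.95 Å for N6-C3 is 0.13 Å longer than the calculated value and counts as a hit.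

How far have the bonds come? The charges are IAO charges and the bond orders are of Wiberg's kind, in the IAO basis, at B3LYP-D3(BJ)/def2-SVP. The two breaking bonds show a bond order of 0.57 for C7-N2 at the transition state and a bond order of 0.58 for N6-C3. Around the ring the calculation has a bond order of 1.25 for C7-N1, a bond order of 1.24 for C3-C4 and a bond order of 1.58 for C4-N1. The departing nitrogen pair has a bond order of 2.33 for N2-N6. In terms of progress, C7-N2 stands at 37% of its change in bond order, and N6-C3 stands at 38% of its change in bond order. On average the two breaking bonds stand at 37% of their change in bond order. On the position along the path, the blind forecast that the transition state would be early holds: this is an early transition state.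

Next, the relation between the two bonds. N6-C3 and C7-N2 are about equally far along at the transition state, with a synchronicity of 0.99 at the transition state. The blind forecast that C7-N2 would break ahead of N6-C3 and be clearly the longer bond does not hold. Along the path N6-C3 and C7-N2 change together, and along the path the bonds change in one stage. Of the stretching of the two breaking bonds in the imaginary mode, C7-N2 makes up 46%.

Energies come at the end of these notes. The level is ωB97M-V/def2-TZVP//B3LYP-D3(BJ)/def2-SVP in the gas phase and the energies are given in electronic energy, unless something else is named; a barrier is counted from the reactant at its lowest located minimum. For the whole step the calculation has a -34.6 kcal/mol reaction energy in electronic energy between the separate, relaxed molecules of the two sides at ωB97M-V/def2-TZVP//B3LYP-D3(BJ)/def2-SVP in the gas phase. The climb to the saddle point comes out as a barrier in electronic energy above the reactant at its lowest located minimum at ωB97M-V/def2-TZVP//B3LYP-D3(BJ)/def2-SVP in the gas phase that comes to 10.0 kcal/mol. The blind forecast of 28.0 kcal/mol for the barrier in electronic energy above the reactant at its lowest located minimum at ωB97M-V/def2-TZVP//B3LYP-D3(BJ)/def2-SVP in the gas phase lies 18.0 kcal/mol over the calculated value.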